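Take the step as drawn, `COC[C:6](=[O:7])[CH2:3][B:4](C)C>>COC[C:6]([O:7][B:4](C)C)=[CH2:3]`, and name the bonds that change outright: B4-O7 has to be made, and B4-C3 has to be broken. As drawn, from left to right, this step is a 1,3-shift of boron from carbon to oxygen in an alpha-boryl ketone.

What is the reactant, then? Read it from the left, and you meet a methyl group on an ether oxygen. That oxygen is joined to a methylene carbon, and this methylene carbon is joined to C6, so you can call the whole arm a methoxymethyl group. C6 is a carbonyl carbon: it carries O7 by a double bond, and its remaining neighbour is C3. C3 is a second methylene carbon, with two hydrogens, and it links C6 to boron. B4 carries C3 and two methyl groups, which gives it three bonds to carbon. O7 is bonded to C6 alone. Do you see any formal charge? You see none, on either side of the arrow.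

Which atoms take part, and which are spectators? The methoxymethyl group stands on C6 in both structures, and the two methyl groups stand on B4 in both, with none of their bonds changing. The reacting atoms are B4, C3, C6 and O7.

What is new in the product? B4-O7 is the new bond, and B4 now bears O7 and its two methyl groups. C3-C6 rises to a double bond, and C3 is now a methylene end. C6-O7 drops to a single bond, and O7 now bears C6 and B4.

Both barriers are electronic energies in the gas phase, counted from the reactant at its lowest located minimum, on geometries from B3LYP-D3(BJ)/def2-SVP. The barrier of this step: 8.7 kcal/mol at M06-2X/def2-TZVP; 9.0 kcal/mol at ωB97M-V/def2-TZVP; the move, +0.3 kcal/mol. For that change the class's median is +0.5 kcal/mol over 59 steps computed alike; eight of ten lie between +0.1 kcal/mol and +1.0 kcal/mol; this step lies inside that span. The class's median move, +0.5 kcal/mol, is small: what counts on a next step of this class computed alike is the allowance: the barrier at M06-2X/def2-TZVP with the median added came within 0.5 kcal/mol of the barrier at ωB97M-V/def2-TZVP in eight of ten or more of these steps. This step's own sum, 9.2 kcal/mol, misses its barrier at ωB97M-V/def2-TZVP by 0.2 kcal/mol: within the allowance; without the median added the miss is 0.3 kcal/mol; this step is itself among the 59 steps counted.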